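What the forecaster had in front of it was this drawing: `CC(=O)/[CH:1]=[N+:3](\C)[CH2-:6].C/[CH:2]=[CH:9]\[N+](=O)[O-]>>CC(=O)[C@@H:1]1[N:3](C)[CH2:6][C@@H:2](C)[C@H:9]1[N+](=O)[O-]`. The forecaster thought of the acetyl group on C1 before anything else. It reasoned that this group should pull negative charge off C1 and toward the carbonyl oxygen.

As drawn, from left to right, this step is a 1,3-dipolar cycloaddition of an azomethine ylide to an alkene. Partner A is `[CH2-:6]/[N+:3](C)=[CH:1]/C(C)=O`, which bears C1, N3 and C6, and partner B is `C/[CH:2]=[CH:9]\[N+](=O)[O-]`, which bears C2 and C9. In partner A, C1 carries the acetyl group and a double bond to N3, N3 carries a methyl group and the formal positive charge, and C6 is a bare methylene end with the formal negative charge. In partner B, C9 carries the nitro group and C2 a methyl group, and the two share a carbon-carbon double bond. Two new bonds form, C1-C9 and C6-C2. C9-C2 drops to a single bond, and so does C1-N3. The product is a five-membered ring with one nitrogen in it, and the acetyl, nitro and methyl groups all stay on as side groups.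

The forecaster reasoned that nucleophilic character would gather at C6. It reasoned that the nitro group would pull electron density off C9 and leave C2 as the electrophilic carbon. The forecaster concluded that the C6-C2 bond should be much further on at the saddle point, and that C1-C9 should close later as charge drained onto the nitro group. It expected an early transition state, with a short C6-C2 contact and a long C1-C9 contact. It expected a low barrier for a pairing this well matched.

What do the orbitals of the two partners look like in the calculation? On one side stand the HOMO of partner A at -5.2 eV at B3LYP-D3(BJ)/def2-SVP and the LUMO of partner A at -1.5 eV at B3LYP-D3(BJ)/def2-SVP. On the other side stand the HOMO of partner B at -8.0 eV at B3LYP-D3(BJ)/def2-SVP and the LUMO of partner B at -2.5 eV at B3LYP-D3(BJ)/def2-SVP. The gap from the HOMO of partner B to the LUMO of partner A at B3LYP-D3(BJ)/def2-SVP, 6.5 eV, is larger than the gap from the HOMO of partner A to the LUMO of partner B at B3LYP-D3(BJ)/def2-SVP, 2.7 eV.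

How much does it cost to bend each partner into the shape it has at the saddle point, and what comes back once they touch? The saddle point in question has the exo shape, and it is s-cis, with the oxygen of the carbonyl group on C1 on the same side of its bond to C1 as the double bond C1-N3. A word on the energies before the bill arrives. What follows is electronic energy at ωB97M-V/def2-TZVP on geometries from B3LYP-D3(BJ)/def2-SVP in the gas phase, with each barrier counted from the separated molecules, wherever nothing else is named. The electronic distortion energy of partner A at B3LYP-D3(BJ)/def2-SVP in the gas phase, 4.6 kcal/mol, and that of partner B, 5.3 kcal/mol, are about the same. Against that bill stands an electronic interaction energy of -18.2 kcal/mol between the two distorted partners at the transition state at B3LYP-D3(BJ)/def2-SVP in the gas phase.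

How high is the step? Seen from the complex, the calculation comes to a barrier of 2.8 kcal/mol at ωB97M-V/def2-TZVP//B3LYP-D3(BJ)/def2-SVP in the gas phase, in electronic energy, above the complex of the two partners. Counted from the separated molecules, the same saddle point has a barrier of -2.8 kcal/mol at ωB97M-V/def2-TZVP//B3LYP-D3(BJ)/def2-SVP in the gas phase, in electronic energy, above the separated molecules. The blind forecast of 8.0 kcal/mol for the barrier in electronic energy above the separated molecules at ωB97M-V/def2-TZVP//B3LYP-D3(BJ)/def2-SVP in the gas phase turned out 10.8 kcal/mol too high. The minus sign means that the saddle point lies below the separated molecules, which first bind to a complex 5.6 kcal/mol below them. Once the ring is closed, the books end on a reaction energy of -64.1 kcal/mol at ωB97M-V/def2-TZVP//B3LYP-D3(BJ)/def2-SVP in the gas phase, in electronic energy, between the separate, relaxed molecules of the two sides.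

Now the geometry of the saddle point, one forming bond at a time. The optimised structure has a C1-C9 distance of 2.70 Å at the transition state. The forecast of 2.75 Å for C1-C9 turned out 0.05 Å too long, which counts as a hit. The same structure has a C6-C2 distance of 2.35 Å. The forecast of 2.15 Å for C6-C2 turned out 0.20 Å too short. At the end of the path both contacts are ordinary ring bonds, with a C1-C9 distance of 1.56 Å at the product end of the path and a C6-C2 distance of 1.55 Å.

A length is only part of what a chemist wants here. How much bonding has actually built up at the saddle point? The bond orders are of Wiberg's kind, in the IAO basis, at B3LYP-D3(BJ)/def2-SVP. The computed structure carries a bond order of 0.12 for C1-C9 at the transition state and a bond order of 0.27 for C6-C2. The bonds already present in the partners stand at a bond order of 1.58 for C9-C2 and a bond order of 1.38 for C6-N3. C1-C9 has covered 9% of the way to its product bond order, and C6-C2 has covered 22% of the way to its product bond order. The two forming bonds have made 16% of their change in bond order on average. Along the path C6-C2 changes before C1-C9. The path runs in one stage. The blind forecast that the transition state would be early holds: the saddle point is early.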